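The forecaster saw the structures, the bonds that change, the level, the medium and the question asked. It saw no number of the calculation.

What stood before it is this step: `CC[N+:9](=[CH2:5])[O-:7].CC(C)[C:6]#[C:8]C>>CC[N:9]1[CH2:5][C:6](C(C)C)=[C:8](C)[O:7]1`.

As drawn, from left to right, this step is a 1,3-dipolar cycloaddition of a nitrone to an alkyne.

Partner A is `[CH2:5]=[N+:9]([O-:7])CC`, which bears C5, O7 and N9, and partner B is `C[C:8]#[C:6]C(C)C`, which bears C6 and C8.

What can be read off the drawing? N9 carries the ethyl group, with C5 as the methylene end and O7 as the oxygen end of partner A. C6 carries the isopropyl group and C8 carries the methyl group. C5-C6 forms and O7-C8 forms. C5-N9 drops to a single bond. C6-C8 is drawn triple in partner B and double in the product. The product holds a five-membered ring of N9, C5, C6, C8 and O7.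

How high should the barrier be? The forecaster judged partner B an unactivated alkyne. It reasoned that alkyl groups on C6 and C8 would not polarize the triple bond strongly. It expected the isopropyl group on C6 to add some cost, and it judged that cost small with two hydrogens on C5. The barrier should then stand clearly above that of an alkyne bearing an electron-withdrawing group.

How should the two new bonds compare? The forecaster expected C5-C6 to be a little shorter than O7-C8. It mistook C5 for the more nucleophilic end of partner A, which in a nitrone is the oxygen, and so reasoned that C5 would pair with the slightly more electrophilic C6.

Where on the path should the saddle point stand? The forecaster pictured a central transition state. It reasoned that neither new bond would be near its final length.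

Now the climb itself. The setting, unless another is named: free energy (harmonic, 1 M), ωB97M-V/def2-TZVP//B3LYP-D3(BJ)/def2-SVP, the gas phase, with a barrier measured from the complex of the two partners. The calculation gives a barrier of 22.4 kcal/mol at ωB97M-V/def2-TZVP//B3LYP-D3(BJ)/def2-SVP in the gas phase, in free energy (harmonic, 1 M), above the complex of the two partners. The blind forecast of 26.0 kcal/mol for the barrier in free energy (harmonic, 1 M) above the complex of the two partners at ωB97M-V/def2-TZVP//B3LYP-D3(BJ)/def2-SVP in the gas phase was 3.6 kcal/mol too high.

What lies on the rest of the path? The path has a single stage. For the whole step the computed figure is a -36.3 kcal/mol reaction energy at ωB97M-V/def2-TZVP//B3LYP-D3(BJ)/def2-SVP in the gas phase, in free energy (harmonic, 1 M), between the minima at the two ends of the path.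

Where do the frontier orbitals stand? Partner A has the HOMO of partner A at -6.0 eV at B3LYP-D3(BJ)/def2-SVP and the LUMO of partner A at -0.6 eV at B3LYP-D3(BJ)/def2-SVP. Partner B has the HOMO of partner B at -6.8 eV at B3LYP-D3(BJ)/def2-SVP and the LUMO of partner B at 1.2 eV at B3LYP-D3(BJ)/def2-SVP. The gap from the HOMO of partner A to the LUMO of partner B at B3LYP-D3(BJ)/def2-SVP, 7.3 eV, is larger than the gap from the HOMO of partner B to the LUMO of partner A at B3LYP-D3(BJ)/def2-SVP, 6.1 eV.

How long are the new bonds at the saddle point? The optimised structure has C5-C6 measuring 2.17 Å at the transition state. The forecast of 2.24 Å for C5-C6 was 0.07 Å too long, which counts as a hit. The oxygen end of partner A shows O7-C8 measuring 2.18 Å. The forecast of 2.32 Å for O7-C8 was 0.14 Å too long, which counts as a hit. The path ends with C5-C6 measuring 1.52 Å at the product end of the path and O7-C8 measuring 1.38 Å.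

What happens to the charges on the way up? By bond order is meant the Wiberg bond order in the IAO basis, by charge the IAO charge, at B3LYP-D3(BJ)/def2-SVP. The methylene end goes from a charge of -0.27 e on C5 at the reactant end of the path to a charge of -0.19 e on C5 at the transition state. The oxygen end goes from a charge of -0.51 e on O7 at the reactant end of the path to a charge of -0.45 e on O7 at the transition state. On partner B, the calculation has a charge of -0.10 e on C6 at the reactant end of the path and a charge of -0.12 e on C6 at the transition state. The atom next to it shows a charge of -0.05 e on C8 at the reactant end of the path and a charge of 0.01 e on C8 at the transition state. Partner A has a net charge of 0.00 e on partner A at the transition state, and partner B has a net charge of 0.00 e on partner B at the transition state.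

What has become of the bonds already present in the partners? The saddle point has a C5-N9 bond order of 1.39 at the transition state, a C6-C8 bond order of 2.43 and an N9-O7 bond order of 1.23.

How far have the new bonds come? The same structure has a C5-C6 bond order of 0.34 and an O7-C8 bond order of 0.28. C5-C6 stands at 35% of its change in bond order, and O7-C8 stands at 27% of its change in bond order. On average the two forming bonds stand at 31% of their change in bond order. The two new bonds show a synchronicity of 0.88 at the transition state. The blind forecast that the transition state would be central does not hold: the saddle point is early.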